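`[H]/[N:6]=[CH:8]\C.C[C:3](=O)[C:9](N)=O`

Four atoms, C3, C9, C8 and N6, make up the ring of reacting atoms at the saddle point of this step, `[H]/[N:6]=[CH:8]\C.C[C:3](=O)[C:9](N)=O>>C[C:3](=O)[NH:6][C@@H:8](C)[C:9](N)=O`. In this step, as in every member of its class, a carbon-carbon bond forms, a carbon-nitrogen bond forms, a carbon-carbon bond breaks and a carbon-nitrogen double bond becomes a single bond; the members are steps that start from two molecules, all from a public data set and recomputed here. The class takes in which changing bonds share an atom and leaves out all else in a structure; in size the members go up to 10 non-hydrogen atoms. One partner is the imine `[H]/[N:6]=[CH:8]\C`, a chain of two carbons with a double bond from C8 to N6. N6 bears one hydrogen, and C8 bears one hydrogen and a methyl group. The other partner is `C[C:3](=O)[C:9](N)=O`, in which two carbonyl carbons are bonded directly to each other. C3 is a ketone carbon, with its oxygen and a methyl group, and C9 is an amide carbon, with its oxygen and an amino group. The single bond C9-C3 between these two carbons breaks. Each of them is joined instead to one end of the imine: C9 forms a new bond to C8, and C3 forms a new bond to N6. C8-N6 drops to a single bond. The product is `C[C:3](=O)[NH:6][C@@H:8](C)[C:9](N)=O`, a molecule with two amide groups. The new C3-N6 bond makes C3 the carbonyl carbon of an acetyl group on N6, and N6 bears C3, C8 and one hydrogen. C8 bears N6, C9, one hydrogen and a methyl group, and it is a stereocentre, drawn as a single configuration. The two barriers told here count from the separated molecules; in this class two molecules meet at the saddle point; all at B3LYP-D3(BJ)/def2-SVP, geometries and harmonic frequencies too, as ideal gases at 298.15 K and 1 atm each. To the electronic barrier are added the changes in zero-point energy and thermal enthalpy and the entropy term, which is minus the temperature times the change in entropy. In electronic energy the barrier is 46.9 kcal/mol, in free energy 60.9 kcal/mol: this step's correction comes to +14.0 kcal/mol. +13.9 kcal/mol is the entropy term by itself: where two molecules moved and turned freely, one unit does so at the saddle point, and the rest has become vibration. The class is counted over 41 steps: their median correction is +13.5 kcal/mol, and four in five of them fall between +12.0 kcal/mol and +14.2 kcal/mol; the step told here lies inside that range. An estimate for a further step of the class: its electronic barrier and 13.5 kcal/mol on top, give or take 1.5 kcal/mol; at least four counted steps in five bear that out. Tried on this step: 46.9 kcal/mol and 13.5 kcal/mol add up to 60.4 kcal/mol; the calculation gives 60.9 kcal/mol: 0.5 kcal/mol off, inside the margin.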